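What sits at the reacting atoms can be read off the drawing: `O=[N+]([O-])c1cccc([N:6]=[N+:5]=[N-:9])c1.C[C:2]#[CH:4]>>C[c:2]1[n:6](-c2cccc([N+](=O)[O-])c2)[n:5][n:9][cH:4]1`.

The step drawn here, read from left to right, is a 1,3-dipolar cycloaddition of an azide to an alkyne.

What is the azide partner? The molecule `[N-:9]=[N+:5]=[N:6]c1cccc([N+](=O)[O-])c1` is a benzene ring with two groups, meta to each other: a nitro group and a chain of three nitrogens. N6 is the chain atom bonded to a ring carbon. N5, in the middle of the chain, carries a formal positive charge, and N9, at its end, carries a formal negative charge.

What is the alkyne partner? It is propyne, `[CH:4]#[C:2]C`, with C2 and C4 joined by a triple bond. C2 bears a methyl group, and C4 bears one hydrogen, so the two alkyne carbons differ as drawn.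

What stands on the product side? There is one molecule, `C[c:2]1[cH:4][n:9][n:5][n:6]1-c1cccc([N+](=O)[O-])c1`, a triazole. Its five-membered ring is made of C2, N6, N5, N9 and C4, and N5 and N9 carry no formal charge there.

Which bonds are new? Two bonds form, N6-C2 and N9-C4, and they close the ring.

Which bonds are gone? The drawing shows no bond between the labelled atoms as lost. C2-C4 is a triple bond on the left and a ring bond on the right, while N6-N5 and N5-N9 are links of the azide chain on the left and ring bonds on the right.

Where do the groups end up? The nitrophenyl group stands on N6, directly beside the methyl-bearing C2, and the hydrogen on C4 stands next to N9.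

One set of geometries, optimised at B3LYP-D3(BJ)/def2-SVP, serves both levels; all energies are electronic energies in the gas phase; reaction energies are differences between the separate, relaxed molecules of the two sides.

This step's reaction energy reads -69.9 kcal/mol at B3LYP-D3(BJ)/def2-SVP and -62.6 kcal/mol at B3LYP-D3(BJ)/def2-TZVP: a shift of +7.3 kcal/mol.

For this class (427 counted steps), the median shift is +8.2 kcal/mol, with eight of ten between +7.1 kcal/mol and +9.3 kcal/mol; among those counted, this step lies inside that span.

On a further step of the class, add 8.2 kcal/mol to the value at B3LYP-D3(BJ)/def2-SVP, and the result estimates that step's reaction energy at B3LYP-D3(BJ)/def2-TZVP, with a margin of 1.1 kcal/mol, as far as that span reaches from the median; what the margin covers is the shift's spread among the counted steps, not the error of either level.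

Applied to this step, the rule turns -69.9 kcal/mol into -61.7 kcal/mol (plus 8.2 kcal/mol); the value computed at B3LYP-D3(BJ)/def2-TZVP is -62.6 kcal/mol, 0.9 kcal/mol away, inside the margin.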